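The reacting ends of `O=[C:3]=[CH:8]/[CH:7]=[C:1](/c1cccnc1)[CH:4]=[CH2:5]>>O=[C:3]1[CH2:5][CH:4]=[C:1](c2cccnc2)[CH:7]=[CH:8]1` are unlike in what they carry: C3 is the ketene carbon, doubly bonded to oxygen and to C8, and C5 is the methylene end of a vinyl group on C1. As drawn, from left to right, this step is a six-electron ring closure of a dienylketene to a cyclohexa-2,4-dienone. The reactant `[CH2:5]=[CH:4]/[C:1](=[CH:7]\[CH:8]=[C:3]=O)c1cccnc1` is an open chain in which C8 and C7 each bear one hydrogen and C7 is doubly bonded to C1. C1 is the branch point: it carries C4 and a pyridine ring, attached through the ring carbon meta to the nitrogen. C4 bears one hydrogen. The product `O=[C:3]1[CH:8]=[CH:7][C:1](c2cccnc2)=[CH:4][CH2:5]1` is a cyclic ketone with a six-membered carbocycle that has the pyridine ring as a substituent. The one new bond is C3-C5, and it joins the two ends of the chain. On the product side the ketone carbon C3 stands between a methylene group, C5, and the alkene carbon C8. C3-C8 drops to a single bond and C8-C7 rises to a double bond. C7-C1 drops to a single bond, C1-C4 rises to a double bond, and C4-C5 drops to a single bond. No pair of atoms loses its bond outright. The geometries come from B3LYP-D3(BJ)/def2-SVP and stay the same at both levels; each reaction energy is taken between the minima at the two ends of the path; all energies are electronic energies in the gas phase. The reaction energy of this step is -26.5 kcal/mol at M06-2X/def2-TZVP, -28.6 kcal/mol at ωB97M-V/def2-TZVP: a shift of -2.1 kcal/mol. Within the class, over 67 counted steps, the same change of level shifts the reaction energy by -2.0 kcal/mol in the median, by -2.4 kcal/mol to -1.8 kcal/mol in eight of ten; among those counted, this step lies inside that span. As to a further step of the class, take 2.0 kcal/mol off its reaction energy at M06-2X/def2-TZVP to estimate the one at ωB97M-V/def2-TZVP, allowing 0.4 kcal/mol, that span's farthest reach from its median; what the margin covers is the shift's spread among the counted steps, not the error of either level. This step by the rule: -26.5 kcal/mol less 2.0 kcal/mol comes to -28.5 kcal/mol; the calculation at ωB97M-V/def2-TZVP has -28.6 kcal/mol; the difference, 0.1 kcal/mol, is inside the margin.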